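`c1ccc([C:8]#[N+:2][S-:1])cc1.C1CC1[C:5]#[CH:3]>>c1ccc(-[c:8]2[n:2][s:1][cH:3][c:5]2C2CC2)cc1`

`c1ccc([C:8]#[N+:2][S-:1])cc1.c1coc([C:5]#[CH:3])n1>>c1ccc(-[c:8]2[n:2][s:1][cH:3][c:5]2-c2ncco2)cc1`

Each of the two reactions drawn here, read from left to right, is a 1,3-dipolar cycloaddition of a nitrile sulfide to an alkyne.

One change separates the two drawings: the group on C5. The cyclopropyl member carries a cyclopropyl ring there, three carbons, joined to C5 through one ring carbon. The oxazol-2-yl member carries an oxazole ring there, five atoms, joined to C5 through the ring carbon that stands between the ring oxygen and the ring nitrogen. Everything else is shared. One reactant in both is the nitrile sulfide: a phenyl ring on C8, C8 triple-bonded to N2, N2 bonded to S1, with the formal plus on N2 and the formal minus on S1. The other reactant is a terminal alkyne with the triple bond C5-C3, and C3 holds the hydrogen.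

Now the bonds, the same for both members. Two bonds form: C8-C5 and S1-C3. The drawing shows no bond breaking outright. C8-N2 and C5-C3 are triple bonds on the left, and on the right each is a bond of the new ring. Note for later: C5 is one end of the forming C8-C5 bond, which puts the changed group directly on a reacting atom.

Products: each member gives an isothiazole, a five-membered ring running S1, N2, C8, C5, C3. The phenyl ring stays on C8, and the member's own group stays on C5.

No structure is optimised anew in the solvent model: the geometries are the gas-phase ones; which barrier is the lower is said only for gaps over 1.0 kcal/mol; the zero of both barriers is the separated molecules; the numbers compared are electronic energies at B3LYP-D3(BJ)/def2-SVP.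

The barriers in the gas phase are 8.8 kcal/mol for the cyclopropyl member and 4.5 kcal/mol for the oxazol-2-yl member; the gap is 4.3 kcal/mol, and the lower barrier is the oxazol-2-yl member's.

For the cyclopropyl member the barrier in a conductor-like polarizable continuum model of acetonitrile is 11.4 kcal/mol, for the oxazol-2-yl member it is 7.3 kcal/mol; the gap is 4.1 kcal/mol, and the lower barrier is the oxazol-2-yl member's.

Set against the gas phase, the conductor-like model of acetonitrile moves the cyclopropyl member's barrier by +2.6 kcal/mol and the oxazol-2-yl member's by +2.8 kcal/mol; the gap, the oxazol-2-yl member's barrier less the cyclopropyl member's, goes from -4.3 kcal/mol to -4.1 kcal/mol: a move of 0.2 kcal/mol.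

Taking the counted pairs of the class together, 383 pairs of 291 reactions, the sizes of the moves have these medians: 2.4 kcal/mol for a barrier, 0.2 kcal/mol for a gap; for eight of ten gaps the move is 0.6 kcal/mol or less; of the 134 pairs with a called gap in the gas phase the order is the same in the conductor-like model of acetonitrile for 101, the other way round for none and too close to call for 33; this pair is among those counted.

For a further pair of this class, the gap in the conductor-like model of acetonitrile is usually found within 0.6 kcal/mol of the gap in the gas phase; against a gap's 0.2 kcal/mol, a barrier's own median move is 2.4 kcal/mol: twice as much or more; these numbers leave aside how near the continuum model comes to the truth.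

This pair's gap moves by 0.2 kcal/mol, within the allowance of 0.6 kcal/mol; the oxazol-2-yl member has the lower barrier in the gas phase and in the conductor-like model of acetonitrile alike: the order holds.

How often such an estimate holds was counted on some computed cases of the class; for further cases it may hold less often.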